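The cyclopropyl member: `CC(C)[C:1](C)=[C:9]=O.C1CC1[CH:6]=[O:4]>>CC(C)[C@@:1]1(C)[C:9](=O)[O:4][C@@H:6]1C1CC1`. The methyl member: `CC(C)[C:1](C)=[C:9]=O.C[CH:6]=[O:4]>>CC(C)[C@@:1]1(C)[C:9](=O)[O:4][C@@H:6]1C`. The pair shown is made of two reactions of a single class: each time, from left to right as drawn, a [2+2] cycloaddition of a ketene with a carbonyl compound to a beta-lactone.

The same ketene stands on the left of both reactions: C1 carries a methyl and an isopropyl group and is double-bonded to C9, and C9 has a double bond to its own oxygen. Its partner on that side is an aldehyde in each case, with a double bond between C6 and O4 and a hydrogen on C6. The right-hand side of each reaction is a single molecule, a beta-lactone, and its ring has four atoms. That ring runs from C1 to C9, on to O4, on to C6 and back to C1. The right-hand side has two bonds that the left-hand side lacks: C1-C6 forms, joining the ketene to the aldehyde, and C9-O4 forms as well. Two double bonds are gone: C1-C9 drops to a single bond, and C6-O4 drops to a single bond. The one group that changes is the one on C6: a cyclopropyl ring in the cyclopropyl member, a methyl group in the methyl member. On the left it sits on the aldehyde carbon; on the right it sits on that same atom, now a ring atom bonded to O4 and C1. C6 is an atom whose bonds change, so the group stands directly on a reacting atom on both sides.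

Which member has the lower, that is the more negative, reaction energy is said only for differences above 1.0 kcal/mol; gas phase and electronic energy are common to the four reaction energies; reactants and products keep the structures optimised at B3LYP-D3(BJ)/def2-SVP, at whichever level their energy is computed; either member's reaction energy is a difference between the separate, relaxed molecules of the two sides: right-hand side less left-hand side.

The reaction energies at B3LYP/def2-SVP are -24.6 kcal/mol (the cyclopropyl member) and -28.2 kcal/mol (the methyl member): the methyl member is lower in reaction energy by 3.6 kcal/mol.

At B3LYP-D3(BJ)/def2-SVP, -32.3 kcal/mol is computed as the reaction energy of the cyclopropyl member, -34.8 kcal/mol as that of the methyl member; the methyl member's reaction energy is the lower of the two, by 2.5 kcal/mol.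

The methyl member's reaction energy less the cyclopropyl member's equals the energy of an exchange on paper, in which the methyl member's reaction runs forwards and the cyclopropyl member's backwards.

From B3LYP/def2-SVP to B3LYP-D3(BJ)/def2-SVP, -7.7 kcal/mol is the shift of the cyclopropyl member's reaction energy and -6.6 kcal/mol that of the methyl member's: the difference goes from -3.6 kcal/mol to -2.5 kcal/mol, a change of 1.1 kcal/mol.

From 357 reactions of this class 461 pairs were formed and counted: a pair's difference changes by a median of 0.9 kcal/mol, against 5.4 kcal/mol for a reaction energy alone, both as sizes; in eight pairs out of ten the change is 1.5 kcal/mol or less; 396 pairs can be ranked at B3LYP/def2-SVP, and at B3LYP-D3(BJ)/def2-SVP the ranking is unchanged in 379, reversed in none and lost, as too close, in 17; this pair was itself counted for the class.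

For a pair of the class that was not counted, the difference at B3LYP/def2-SVP is kept as the estimate at B3LYP-D3(BJ)/def2-SVP, with 1.5 kcal/mol either way covering eight cases out of ten; of the 396 ranked pairs the ranking survives in 379; single reaction energies are shifted at least twice as much, 5.4 kcal/mol against 0.9 kcal/mol in the median; agreement between the two settings is counted; the accuracy of either level is a separate matter.

This pair: a change of 1.1 kcal/mol in the difference, within the 1.5 kcal/mol that covers eight pairs in ten; and the methyl member keeps the lower reaction energy from B3LYP/def2-SVP to B3LYP-D3(BJ)/def2-SVP.

How often such an estimate holds was counted on some computed cases of the class; for further cases it may hold less often.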